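Start with the drawing: `C[N:9]1[C:5](N)([OH:3])[C:7]1(C)O>>C/[N:9]=[C:5](/N)[C:7](C)(O)[OH:3]`. What do you see on the left? A three-membered ring of N9, C5 and C7. N9 carries a methyl group. C5 carries an amino group and the hydroxyl oxygen O3, and C7 carries a methyl group and a second hydroxyl group. What do you see on the right? The ring is gone, O3 is attached to C7, which now bears two hydroxyl groups, and N9 is doubly bonded to C5, which keeps its amino group. Which bonds have to change? Compare the two sides, atom by atom: C7-N9 breaks, C5-O3 breaks, C7-O3 forms, and C5-N9 rises to a double bond.

What would you expect from these structures alone? The forecaster reasoned that the lone pairs on N9 and on the amino nitrogen should push into C5 and expel O3. The forecaster concluded that this should be the cheap event. The hydroxyl should then swing over to C7 as C7-N9 breaks. The forecaster expected C5-O3 to change ahead of C7-O3. The forecaster pictured a path in two stages, with departure of the leaving group and then migration with ring opening. The transition state should be central on that path. The forecaster judged the loss of that hydroxyl to be costly even with both nitrogens beside C5, and it guessed a value for the barrier from that.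

Now the calculation. What follows is electronic energy at B3LYP-D3(BJ)/def2-SVP in the gas phase wherever nothing else is named, with each barrier counted from the minimum at the reactant end of the path. Bond orders are Wiberg bond orders in the IAO basis and charges are IAO charges.

Keep your eye on O3, C5 and C7. 50% into the stretch of the path in which the bonds change, the electronic energy at B3LYP-D3(BJ)/def2-SVP in the gas phase stands at 52.6 kcal/mol above the minimum at the reactant end of the path; C7-O3 is 2.27 Å long (bond order 0.11), C7-N9 is 2.38 Å long (0.35), C5-O3 is 1.54 Å long (0.73).

Where does the transition state lie? The transition state comes at 59% of the stretch of the path in which the bonds change. On that placement, the blind forecast that the transition state would be central holds: the three forming and breaking bonds have made 51% of their change in bond order at the transition state, on average: by that measure (under 40% early, over 60% late) it is central; where it lies on the way, in per cent of the stretch, is another measure.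

Do the bonds change together or one after the other? Along the path C7-N9 changes before C5-O3, and along the path C7-O3 lags behind C7-N9. The forecaster's guess that O3 would leave C5 before the ring opened does not hold. The blind forecast that C5-O3 would change before C7-O3 along the path has the numbers leaning for it: the bond orders put C5-O3 ahead, though the lead is not wide enough on every measure for a firm call. Turning to the shape of the path, the forecast that the path would run in two stages does not hold: the path has a single stage.

How high is the pass? The calculation gives a barrier in electronic energy above the minimum at the reactant end of the path at ωB97M-V/def2-TZVP//B3LYP-D3(BJ)/def2-SVP in the gas phase that comes to 58.6 kcal/mol. Beside it stands a barrier in electronic energy above the minimum at the reactant end of the path at B3LYP-D3(BJ)/def2-SVP in the gas phase that comes to 55.6 kcal/mol. The blind forecast of 35.0 kcal/mol for the barrier in electronic energy above the minimum at the reactant end of the path at B3LYP-D3(BJ)/def2-SVP in the gas phase came out 20.6 kcal/mol too low.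

Now go back to O3 and look at it on C7. 100% into the stretch of the path in which the bonds change, the electronic energy at B3LYP-D3(BJ)/def2-SVP in the gas phase stands at 7.2 kcal/mol above the minimum at the reactant end of the path; C7-O3 is 1.61 Å long (bond order 0.81), C7-N9 is 2.50 Å long (0.04), C5-O3 is 2.16 Å long (0.05). The point at 100% of that stretch is not the path's end: its energy stands 27.3 kcal/mol above the minimum at the product end of the path. The step has a -20.1 kcal/mol reaction energy in electronic energy between the minima at the two ends of the path at B3LYP-D3(BJ)/def2-SVP in the gas phase.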